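`O=[N+]([O-])/[CH:5]=[CH:8]/[CH:7]=[CH2:3].Brc1ccc(C[CH:9]=[O:2])cc1`

Start with what sits on the reacting atoms. In one molecule, C5 carries a nitro group and is the end of a chain of four carbons, C5, C8, C7 and C3, with C3 a terminal methylene carbon. In the other, C9 is the carbonyl carbon of an aldehyde and O2 is its oxygen. C9 also carries a methylene group, which links it to a benzene ring with a bromine atom in the para position.

What is drawn to happen to these atoms? The reaction is `O=[N+]([O-])/[CH:5]=[CH:8]/[CH:7]=[CH2:3].Brc1ccc(C[CH:9]=[O:2])cc1>>O=[N+]([O-])[C@H:5]1[CH:8]=[CH:7][CH2:3][O:2][C@@H:9]1Cc1ccc(Br)cc1`. As drawn, from left to right, this step is a hetero-Diels-Alder reaction of a diene with a heterodienophile.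

Which bonds change? Two bonds form, C5-C9 and C3-O2. C9-O2 drops to a single bond, as do C5-C8 and C7-C3, while C8-C7 rises to a double bond. The drawn product is a six-membered ring that contains O2.

What does the saddle point look like? The calculation locates an exo transition state, and there the reacting atoms form a ring of six atoms.

On which geometries do the energies rest? The saddle point and the minima on both sides were optimised at B3LYP-D3(BJ)/def2-SVP, and each other level is a single point on those geometries. For the energies, what follows is electronic energy at B3LYP-D3(BJ)/def2-SVP in the gas phase, with each barrier counted from the separated molecules, wherever nothing else is named.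

What does a change of level do to the barrier? Three other levels stand beside the geometry's own. Set against B3LYP-D3(BJ)/def2-SVP, M06-2X/def2-TZVP//B3LYP-D3(BJ)/def2-SVP raises the barrier, counted from the separated molecules, by 6.6 kcal/mol; both barriers are in electronic energy in the gas phase. For the next single point, set against B3LYP-D3(BJ)/def2-SVP, PBE0-D3(BJ)/def2-TZVP//B3LYP-D3(BJ)/def2-SVP raises the barrier, counted from the separated molecules, by 2.8 kcal/mol; both barriers are in electronic energy in the gas phase. For the third, set against B3LYP-D3(BJ)/def2-SVP, ωB97X-D/def2-TZVP//B3LYP-D3(BJ)/def2-SVP raises the barrier, counted from the separated molecules, by 8.6 kcal/mol; both barriers are in electronic energy in the gas phase.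

How high is the barrier itself at each level? On the geometries optimised at B3LYP-D3(BJ)/def2-SVP, the saddle point's and those of the minima on both sides, the barrier in electronic energy above the separated molecules in the gas phase comes to 13.6 kcal/mol at B3LYP-D3(BJ)/def2-SVP, 20.2 kcal/mol at M06-2X/def2-TZVP, 16.4 kcal/mol at PBE0-D3(BJ)/def2-TZVP and 22.2 kcal/mol at ωB97X-D/def2-TZVP.

What separates the two sides of the step? The calculation assigns it a reaction energy of -28.7 kcal/mol between the separate, relaxed molecules of the two sides, in electronic energy at B3LYP-D3(BJ)/def2-SVP in the gas phase. The first single point gives a reaction energy of -29.4 kcal/mol between the separate, relaxed molecules of the two sides, in electronic energy at M06-2X/def2-TZVP//B3LYP-D3(BJ)/def2-SVP in the gas phase. Next stands a reaction energy of -30.3 kcal/mol between the separate, relaxed molecules of the two sides, in electronic energy at PBE0-D3(BJ)/def2-TZVP//B3LYP-D3(BJ)/def2-SVP in the gas phase. The third single point gives a reaction energy of -27.3 kcal/mol between the separate, relaxed molecules of the two sides, in electronic energy at ωB97X-D/def2-TZVP//B3LYP-D3(BJ)/def2-SVP in the gas phase.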